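How high is the barrier when this ring leaves its chair? Turn to the drawing: `c1cc(OC)c(cc1)-n1[c:8](cc(C2CCN(S(C)(=O)=O)CC2)n1)[CH:2]1[CH2:4][CH2:6][C:3]([CH2:7][CH2:1]1)([CH3:5])[CH3:9]`. Where is the moving part? It is the saturated carbon ring C2-C1-C7-C3-C6-C4. C2 carries the pyrazole through C8, and C3, across the ring, carries the methyl groups C5 and C9. The motion is a cyclohexane ring leaving its chair. C8 on C2 is equatorial, C5 on C3 is axial and C9 on C3 is equatorial in the starting chair. The source of both geometries and energies is OrbMol v2, a neural network potential.

The forecaster began from plain cyclohexane, where leaving the chair meant climbing over a crest with several torsions eclipsed and then dropping into a twist-boat minimum well below that crest. The heteroaryl group on C2 was judged a minor player, as C8 could keep an outward place in the twist-boat and the group could rotate away from contacts, though its methoxyphenyl neighbour limited this a little. The dimethyl centre was thought to matter more, since axial C5 suffered crowded contacts with axial ring hydrogens, and these raised the starting energy. Puckering away from the chair splayed that methyl outward, and the forecaster took both the crest and the end point to sit slightly lower relative to the start. Against that, the quaternary C3 resisted torsional change and brought new eclipsing of methyl with ring bonds, which cancelled part of the gain. The forecast therefore settled on a barrier slightly below that of the parent ring, with the twist-boat sitting clearly above the start.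

What does the ring actually do? A chair lies at the start and a twist-boat at the end. The ring's puckering amplitude reads 0.59 Å in the transition state, against 0.56 Å in the chair and 0.76 Å in the twist-boat. Now for the energies. The scale is gas-phase electronic energy, from the starting minimum. You cross a saddle point 11.8 kcal/mol above the start. The path started from one starting conformer. How did the forecast do on that crossing? The guess for the barrier, 10.5 kcal/mol, turned out 1.3 kcal/mol too low. Where does the ring finish? The step ends 6.0 kcal/mol above its start. And the forecast for that end point? For the end minus the start the guess came to 5.4 kcal/mol, 0.6 kcal/mol too low. What faces you from the twist-boat? You meet a barrier of 5.8 kcal/mol for the way back. The potential imitates ωB97M-V with def2-TZVPD. Bear in mind, too, that a chair with an axial group need not be the lower of the ring's two chairs. Other ways out of this chair, and the other chair, were not computed.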